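A: The forecaster could see the structures, the bonds that change and the setting of the calculation. It could see none of the calculation's numbers. This is the reaction it had in front of it: `O=C(O)c1[nH]nc2c1C[N:5](Cc1ccccc1)C2.C[CH2:2][Br:7]>>C[CH2:2][N@@+:5]1(Cc2ccccc2)Cc2n[nH]c(C(=O)O)c2C1.[Br-:7]`

B: What can be read off those structures?

A: N5 is a ring nitrogen that bears a benzyl group and two ring methylene carbons. The ring that holds this nitrogen has five atoms and is fused to a pyrazole carrying a carboxylic acid group. C2 is the methylene carbon of the bromoethane and bears Br7. N5-C2 forms and C2-Br7 breaks. In the products N5 carries the ethyl group and a positive formal charge, beside a bromide anion. As drawn, the step is an SN2 attack on an alkyl halide by a tertiary amine.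

B: What did the forecaster make of that?

A: The forecaster reasoned that two neutral molecules must separate charge here. It argued that only the internal electrostatics of the pair would pay for that separation.

B: And the nucleophile?

A: The forecaster thought that the ring would tie back the substituents of N5 and leave the lone pair fairly exposed. It expected the pyrazole bearing the acid group to lower the nucleophilicity slightly. It also expected an ethyl electrophile to react somewhat more slowly than a methyl one.

B: Would the departing bromide get any help?

A: The forecaster judged that the bromide could not easily reach the acidic groups at the far end of the bicycle. It expected only weak help from the dipole of the substrate.

B: What picture of the transition state came from this?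

A: The forecaster pictured a tight structure with much of the new bond formed and the carbon-bromine bond well stretched.

B: Now the calculation. How large is the barrier?

A: Both energies and geometries were obtained with OrbMol v2, which is a neural network potential. Gas-phase free energy (Grimme's treatment of low modes, 298 K, 1 atm) is meant, counted from the complex of both partners, if nothing else is said. The step comes out with a barrier of 33.4 kcal/mol. The blind guess of 27.0 kcal/mol for the barrier turned out 6.4 kcal/mol too low. The barrier rests on one initial conformer.

B: Take the new bond next.

A: GFN2-xTB yielded the Wiberg bond orders and the charges. The calculation yields an N5-C2 separation of 1.52 Å at the path's end and an N5-C2 distance of 2.03 Å in the transition structure. The forecast of 2.08 Å for N5-C2 turned out 0.05 Å too long. The optimised saddle point carries N5-C2 with a bond order of 0.33.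

B: And the bond to bromine?

A: That same structure has C2-Br7 with a bond order of 0.53. The computed geometries give C2-Br7 measuring 1.96 Å at the reactant end of the path and a C2-Br7 distance of 2.54 Å in the transition state. The forecast of 2.55 Å for C2-Br7 came out 0.01 Å too long. The potential approximates ωB97M-V in def2-TZVPD.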